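Which bonds change, and between which labelled atoms, when this allylic amine oxide rearranges? The drawing `C[N+:5](C)([O-:3])[CH2:9]/[CH:1]=[CH:4]/c1cccc(Cl)c1>>C[N:5](C)[O:3][C@H:4](c1cccc(Cl)c1)[CH:1]=[CH2:9]` has two methyl groups and the oxide oxygen O3 on nitrogen N5, and a chlorophenyl ring on the alkene carbon C4. As drawn, from left to right, this step is a [2,3]-Meisenheimer rearrangement of an allylic amine oxide. N5 bears a formal positive charge and O3 a formal negative one. N5 is also bonded to the methylene carbon C9, which is linked to C1, and C1 is double-bonded to C4. C9 and the aryl ring stand trans across that double bond, and the chlorine sits meta to the ring carbon attached to C4. C4-O3 forms and C9-N5 breaks. C1-C9 rises to a double bond, and C4-C1 drops to a single bond. In the product O3 stands between N5 and C4, and neither atom carries a formal charge any more. C1 and C9 make up a vinyl group on C4, with C9 as its methylene end. C4 now bears O3, the aryl ring, the vinyl group and one hydrogen, and it is drawn as a stereocentre of one configuration. The structures are the gas-phase ones throughout, and a solvent model is laid on them in single-point calculations; as its zero a barrier has the reactant at its lowest located minimum; one level serves throughout, B3LYP-D3(BJ)/def2-SVP, and the energies are electronic. The barrier of this step is 9.3 kcal/mol in the gas phase, 11.7 kcal/mol in a conductor-like polarizable continuum model of toluene; the shift with the change of medium is +2.4 kcal/mol. Looking at all 45 counted steps of this class, a median shift of +2.4 kcal/mol is found, and a span of +1.0 kcal/mol to +3.2 kcal/mol for eight of ten; this step belongs to those counted and lies within that span. Where a further step of this class comes in, to get the barrier in the conductor-like model of toluene, add 2.4 kcal/mol to the one in the gas phase, the margin being 1.4 kcal/mol (so far does the span reach from its median); the margin speaks of the shift alone and leaves open whether the continuum model is right; with 1.4 kcal/mol of margin on 2.4 kcal/mol, eight cases of ten share the sign of the shift, while its size runs from +1.0 kcal/mol to +3.2 kcal/mol. For the step at hand, 9.3 kcal/mol plus 2.4 kcal/mol gives 11.7 kcal/mol, the very value computed in the conductor-like model of toluene, to the tenth; without the 2.4 kcal/mol of the rule the gap is 2.4 kcal/mol. B3LYP-D3(BJ)/def2-SVP puts this step's gas-phase barrier too low: on the same geometries ωB97M-V/def2-TZVP gives 20.3 kcal/mol.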